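At the reactant end of the path, before any bond has started to change, two molecules are present: the alkene `N#C/[CH:7]=[CH:2]/C(F)(F)F` and the peracid `FC(F)(F)[C:1](=[O:6])[O:10][OH:5]`. The step as drawn takes them to two products: `N#C/[CH:7]=[CH:2]/C(F)(F)F.FC(F)(F)[C:1](=[O:6])[O:10][OH:5]>>N#C[C@@H:7]1[C@@H:2](C(F)(F)F)[O:5]1.FC(F)(F)[C:1]([OH:6])=[O:10]`.

The step drawn here, read from left to right, is an epoxidation of an alkene by a peracid (the Prilezhaev reaction).

What does the alkene bring to the reacting atoms? Its double bond joins C7 and C2. C7 bears the cyano group and one hydrogen. C2 bears the trifluoromethyl group and one hydrogen. Each alkene carbon therefore carries one group besides its hydrogen, and the two groups are different.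

What does the peracid bring? Its carbon C1 bears a second trifluoromethyl group, has a double bond to O6 and a single bond to O10. O10 is joined to O5, and O5 carries H5. The reacting part of this molecule is thus a chain that runs from O6 through C1, O10 and O5 to H5.

Which bonds form? O5 ends up joined to both alkene carbons: C7-O5 forms and C2-O5 forms. H5 ends up on the carbonyl oxygen of the peracid: H5-O6 forms. That makes three new bonds.

Which bonds break? O5 has to leave its old partners, and both of its bonds within the peracid go: O5-O10 breaks and O5-H5 breaks. That makes two.

What happens to the bonds that remain? C7-C2 drops to a single bond. C1-O6 drops to a single bond. O10-C1 rises to a double bond. The two oxygens on C1 exchange their roles: O6 was the carbonyl oxygen and now carries H5, while O10 was part of the peroxide link and is now the carbonyl oxygen. All of these changes belong to the same step.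

What stands at the far end of the path? One product is `N#C[C@@H:7]1[C@@H:2](C(F)(F)F)[O:5]1`, a three-membered ring of two carbons and one oxygen. In it, O5 bridges C7 and C2, C7 still bears the cyano group, and C2 still bears the trifluoromethyl group. The other product is the carboxylic acid `FC(F)(F)[C:1]([OH:6])=[O:10]`, in which C1 keeps its trifluoromethyl group.

A bond's progress is the share made of its change in Wiberg bond order from end to end of the path; the energies, electronic, in the gas phase, at B3LYP-D3(BJ)/def2-SVP, count from the complex of the two partners. The barrier comes to 23.5 kcal/mol, the reaction energy to -51.0 kcal/mol. The saddle point in numbers: C7-O5 2.29 Å (bond order 0.22), C2-O5 1.82 Å (bond order 0.44), H5-O6 1.66 Å (bond order 0.14), O5-H5 1.01 Å (bond order 0.71) and O5-O10 1.80 Å (bond order 0.53). On the mean the several forming and breaking bonds have come 28% of their way at the saddle point; the 120 steps of its class computed alike show a median of 28%, eight of ten between 23% and 32%: this step lies inside that span. Up to a reaction energy of -52.6 kcal/mol, their median, these steps make up the more downhill half, with saddle points at a median of 27%; the other half at 29%: in this class the bonds have come less far at the saddle points of the more downhill steps; this step is of the less downhill half. Its class beside two others computed alike, in the order of their median reaction energies; each gives that median and the median of how far the bonds have come at the saddle points: this step's class, 120 steps: -52.6 kcal/mol, 28%; a 4 pi electrocyclic ring closure of a pentadienyl cation, 43 steps: -19.5 kcal/mol, 29%; an ester pyrolysis (syn elimination of an acid from a carboxylic or carbonic ester), 54 steps: +9.6 kcal/mol, 53%. A next step of this step's class has 5 points to allow for around the class's median: eight of ten or more of its steps keep within that; less far the more downhill that next step is.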